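The question is which bonds change in `N#Cc1ccc(-c2cccc[c:4]2[N+:6]#[C-:1])cc1>>N#Cc1ccc(-c2cccc[c:4]2[C:1]#[N:6])cc1`, what sits at the reacting atoms, and what barrier the step has.

As drawn, from left to right, this step is a rearrangement of an isocyanide to a nitrile.

C4-C1 forms and C4-N6 breaks: one bond is made, one bond is lost, and C4 is an end of each. C4 is a carbon atom of a benzene ring. In the reactant it carries the isocyano group through N6, and N6 is joined by a triple bond to the terminal carbon C1. As drawn, N6 bears a formal positive charge and C1 a formal negative charge, and the molecule as a whole is neutral. C1 carries no further substituent.

One ring neighbour of C4 carries a second benzene ring, attached through a single carbon-carbon bond, and this places the isocyano group ortho to that aryl substituent. The other ring neighbour of C4 is a carbon bearing hydrogen. The second benzene ring has a cyano group para to the bond between the two rings. That cyano group holds no labelled atom, and none of its bonds is among those that change; the bond between the rings is also untouched.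

In the product, C4 bears C1 in place of N6. C1 is bonded to C4 and to N6, with a triple bond to N6, and N6 is the terminal atom. Neither atom has a formal charge now, and the molecule carries two cyano groups, one on each ring.

Both barriers count from the reactant at its lowest located minimum, at B3LYP-D3(BJ)/def2-SVP in the gas phase, with geometries and harmonic frequencies of that level; in this class one molecule passes through the saddle point.

Added here is the change in zero-point energy, the energy that a molecule's vibrations keep even at absolute zero.

A correction of -1.6 kcal/mol leads from 42.1 kcal/mol in electronic energy to 40.5 kcal/mol with zero-point energy.

192 reactions counted for the class: a median correction of -1.6 kcal/mol, four in five between -1.8 kcal/mol and -1.6 kcal/mol.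

Taking 1.6 kcal/mol off the electronic barrier of each of these reactions gave the one with zero-point energy to within 0.2 kcal/mol in at least four cases in five: the margin to keep.

Here: 40.5 kcal/mol with the median correction, 40.5 kcal/mol by the calculation: 0.0 kcal/mol apart, inside the margin.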